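`CCO[C:7]1=[CH:8][C@@:4](C)([C:1](C)=O)[CH:6]=[CH:5]1`

A: C4 carries a methyl group and an acetyl group whose carbonyl carbon is C1. Its ring neighbour C6 carries a hydrogen and is double-bonded to C5. Its other neighbour C8 is double-bonded to C7, and C7 bears the ethoxy group. The ring as drawn holds five carbons.

B: Write out the step for me.

A: `CCO[C:7]1=[CH:8][C@@:4](C)([C:1](C)=O)[CH:6]=[CH:5]1>>CCO[C:7]1=[CH:5][C@H:6]([C:1](C)=O)[C:4](C)=[CH:8]1`

B: So which bonds change?

A: C1-C6 forms and C1-C4 breaks. C4-C8 rises to a double bond, and so does C5-C7. C6-C5 drops to a single bond, and so does C7-C8.

B: What kind of step is that?

A: The step drawn here, read from left to right, is a [1,5]-sigmatropic shift of an acyl group around a cyclopentadiene ring.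

B: What would one expect of the barrier from the structures alone?

A: The forecaster reasoned that an unsaturated acetyl carbon should migrate more easily than an alkyl group. The ethoxy group on C7 was expected to help the transition state somewhat. The forecaster argued that a carbon bonding to both termini at once should pay for that bridging geometry.

B: And the energy of the product?

A: The forecaster reasoned that the product should give up its quaternary carbon for a tertiary centre at C6. The new linearly conjugated diene was expected to carry the ethoxy group in direct conjugation, which the forecaster mistook for a change: the reactant's diene is already conjugated, with the ethoxy group on the same inner carbon. On that premise, the forecaster counted two changes that should make the step clearly downhill.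

B: Then let us have the calculation.

A: Energies are given in electronic energy at ωB97M-V/def2-TZVP//B3LYP-D3(BJ)/def2-SVP in the gas phase and a barrier is counted from the reactant at its lowest located minimum, unless something else is named. The calculation finds a 25.1 kcal/mol barrier at ωB97M-V/def2-TZVP//B3LYP-D3(BJ)/def2-SVP in the gas phase, in electronic energy, above the reactant at its lowest located minimum. The blind forecast of 31.0 kcal/mol for the barrier in electronic energy above the reactant at its lowest located minimum at ωB97M-V/def2-TZVP//B3LYP-D3(BJ)/def2-SVP in the gas phase lies 5.9 kcal/mol over the calculated value.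

B: What do other levels give on the same structures?

A: On the geometries optimised at B3LYP-D3(BJ)/def2-SVP, the saddle point's and those of the minima on both sides, the barrier in electronic energy above the reactant at its lowest located minimum in the gas phase comes to 21.9 kcal/mol at B3LYP-D3(BJ)/def2-SVP, 23.5 kcal/mol at M06-2X/6-311+G(d,p), 20.6 kcal/mol at PBE0-D3(BJ)/def2-SVP, 24.8 kcal/mol at ωB97X-D/6-311+G(d,p) and 25.1 kcal/mol at ωB97M-V/def2-TZVP.

B: And measured from the level of the geometry itself?

A: To begin with, going from B3LYP-D3(BJ)/def2-SVP to M06-2X/6-311+G(d,p)//B3LYP-D3(BJ)/def2-SVP, in electronic energy in the gas phase, raises the barrier, counted from the reactant at its lowest located minimum, by 1.6 kcal/mol. Next, going from B3LYP-D3(BJ)/def2-SVP to PBE0-D3(BJ)/def2-SVP//B3LYP-D3(BJ)/def2-SVP, in electronic energy in the gas phase, lowers the barrier, counted from the reactant at its lowest located minimum, by 1.3 kcal/mol. Finally, going from B3LYP-D3(BJ)/def2-SVP to ωB97X-D/6-311+G(d,p)//B3LYP-D3(BJ)/def2-SVP, in electronic energy in the gas phase, raises the barrier, counted from the reactant at its lowest located minimum, by 2.9 kcal/mol.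

B: Where does the step lead?

A: The path ends with a 0.5 kcal/mol reaction energy at ωB97M-V/def2-TZVP//B3LYP-D3(BJ)/def2-SVP in the gas phase, in electronic energy, between the minima at the two ends of the path. Beside it stands a -0.3 kcal/mol reaction energy at B3LYP-D3(BJ)/def2-SVP in the gas phase, in electronic energy, between the minima at the two ends of the path. The calculation also has a -2.3 kcal/mol reaction energy at ωB97M-V/def2-TZVP//B3LYP-D3(BJ)/def2-SVP in the gas phase, in electronic energy, between the reactant and the product, each at its lowest located minimum. The blind forecast of -6.0 kcal/mol for the reaction energy in electronic energy between the reactant and the product, each at its lowest located minimum at ωB97M-V/def2-TZVP//B3LYP-D3(BJ)/def2-SVP in the gas phase lies 3.7 kcal/mol under the calculated value.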